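What does it cost the radical carbon of the aromatic ring to reach the far end of its own allyl group?

The step as drawn is `CC1=C(C(=O)OCC(C)C)[C@H](c2cc(C(F)(F)F)c(OC[CH:9]=[CH2:2])[c:6]c2)C2=C(CCC(C)(C)C2=O)N1>>CC1=C(C(=O)OCC(C)C)[C@H](c2cc(C(F)(F)F)c3[c:6](c2)[CH2:2][CH:9]CO3)C2=C(CCC(C)(C)C2=O)N1`. What happens here is a closure of a six-membered ring by an aryl radical at an allyl group.

Which bonds have to change? One new bond forms, C2-C6. C6 is the ring carbon with the open valence in the reactant, and C2 is the terminal methylene carbon of the allyl group. C2-C9 turns into a single bond, and in the product C9 carries the open valence, inside the new ring.

What stands around the reacting atoms? One ring neighbour of C6 bears a hydrogen; the other bears the oxygen of the allyl group, and that oxygen reaches C9 through one methylene carbon. The trifluoromethyl group stands on the ring carbon beyond the oxygen-bearing one.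

How far apart are C2 and C6 at the transition state, and how does C2-C9 look there? The computation yields C2-C6 of length 2.33 Å at the saddle point, with C2-C9 measuring 1.34 Å at the saddle point. For comparison, the reactant's double bond shows C2-C9 of length 1.32 Å in the path's first minimum. The closed ring has C2-C6 measuring 1.51 Å at the path's product end, with a C2-C9 distance of 1.48 Å at the product end.

How high is the climb to that saddle point, and where does the step finish? For the energies, numbers mean gas-phase electronic energy, measured from the minimum on the reactant side. Structures and energies were computed with a neural network potential, OrbMol v2. The computation yields a barrier that comes to 7.3 kcal/mol. For the whole step there is a -38.5 kcal/mol reaction energy between the minima at either end. The path was traced from one starting conformer. The potential imitates ωB97M-V in def2-TZVPD.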